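I start with what sits on the reacting atoms. The drawing is `COC(=O)[C:2]#[N+:9][O-:5].COC(=O)[C:8]#[C:1]C(F)(F)F>>COC(=O)[c:2]1[n:9][o:5][c:8](C(=O)OC)[c:1]1C(F)(F)F`. C2 carries an ester group and is joined to N9, and N9 is joined to O5. C8 carries the second ester group. C1 carries the trifluoromethyl group. C1 and C8 share a triple bond. Each of the three reacting carbons bears a group. Partner A is `COC(=O)[C:2]#[N+:9][O-:5]`, which bears C2, O5 and N9, and partner B is `COC(=O)[C:8]#[C:1]C(F)(F)F`, which bears C1 and C8.

The step drawn here, read from left to right, is a 1,3-dipolar cycloaddition of a nitrile oxide to an alkyne.

What has to change? Two bonds must form: C2-C1 and O5-C8. Once they stand, a five-membered ring is closed, made of C2, N9, O5, C8 and C1. No atom leaves.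

Now I ask what the structures alone would suggest. The forecaster reasoned that both partners carry strongly withdrawing groups. Two electron-poor partners should make a poor match, and neither frontier pairing should stand out. The forecaster expected a cost as well for bending the dipole and the alkyne toward the product shape. That cost should add to the barrier. The forecaster reasoned that the two carbons of C2-C1 could overlap well at long range. It reasoned that C2 would be the more electrophilic end of the dipole and would pair with C1. The oxygen end should trail at C8. So C2-C1 should be shorter and further developed at the transition state, and O5-C8 should be the longer partial bond.

I go to the saddle point. The optimised structure has 2.20 Å for C2-C1 and 2.36 Å for O5-C8 at the transition state. I set beside these a C2-C1 distance of 1.43 Å at the product end of the path and an O5-C8 distance of 1.34 Å. On the carbon-carbon contact, the blind forecast of 2.22 Å for C2-C1 at the transition state turned out 0.02 Å too long, which counts as a hit. The forecast of 2.38 Å for O5-C8 turned out 0.02 Å too long, which counts as a hit.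

I switch to a second measure, and by bond order is meant the Wiberg bond order in the IAO basis, by charge the IAO charge, at B3LYP-D3(BJ)/def2-SVP. The bond order of C2-C1 at the transition state, 0.28, is larger than that of O5-C8, 0.18. In terms of change, C2-C1 has made 23% of its change in bond order at the transition state, and O5-C8 has made 16% of its change in bond order. On average the two forming bonds stand at 19% of their change in bond order. The calculation adds a synchronicity of 0.82 at the transition state. On the remaining question of the two new bonds, the blind forecast that C2-C1 would be further along than O5-C8 at the transition state has the numbers leaning in its favour: they put C2-C1 ahead, though not by enough on every measure for a firm call. The saddle point is early, and the path has a single stage.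

Which partner gives electrons? Partner A has given up 0.07 e of charge at the transition state, and partner B has taken up 0.07 e of charge at the transition state. On the orbitals, the gap from the HOMO of partner A to the LUMO of partner B at B3LYP-D3(BJ)/def2-SVP, 5.6 eV, is smaller than the gap from the HOMO of partner B to the LUMO of partner A at B3LYP-D3(BJ)/def2-SVP, 6.5 eV. At this level the two frontier pairings are less evenly balanced than the forecaster expected.

Now the energies. Unless something else is named, an energy here is an electronic energy at ωB97X-D/def2-TZVP on geometries from B3LYP-D3(BJ)/def2-SVP in the gas phase and a barrier is counted from the complex of the two partners. What does it cost to bend each partner into shape? The electronic distortion energy of partner A at B3LYP-D3(BJ)/def2-SVP in the gas phase, 14.7 kcal/mol, is larger than that of partner B, 8.1 kcal/mol. Against that cost stands an electronic interaction energy of -16.5 kcal/mol between the two distorted partners at the transition state at B3LYP-D3(BJ)/def2-SVP in the gas phase.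

How high is the climb? The calculation gives a barrier that comes to 18.7 kcal/mol above the complex of the two partners, in electronic energy at ωB97X-D/def2-TZVP//B3LYP-D3(BJ)/def2-SVP in the gas phase. The blind forecast of 14.0 kcal/mol for the barrier in electronic energy above the complex of the two partners at ωB97X-D/def2-TZVP//B3LYP-D3(BJ)/def2-SVP in the gas phase turned out 4.7 kcal/mol too low. Where does the step end? The computed path closes with a reaction energy that comes to -79.0 kcal/mol between the minima at the two ends of the path, in electronic energy at ωB97X-D/def2-TZVP//B3LYP-D3(BJ)/def2-SVP in the gas phase.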